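Which bonds have to be made and broken in `CCOC[C:1](COCC)=[O+:9][O-:2].[OH2:3]>>CCOC[C:1](COCC)([O:9][OH:2])[OH:3]`? The new bonds are C1-O3 and O2-H3, and the bond that is gone is O3-H3.

As drawn, from left to right, this step is an addition of the O-H bond of a single water or alcohol molecule across a carbonyl oxide, computed in the gas phase.

What is each molecule on the left? The carbonyl oxide is `CCOC[C:1](COCC)=[O+:9][O-:2]`. C1 carries two ethoxymethyl groups and a double bond to O9. O9 carries a formal positive charge and a single bond to O2, and O2 carries a formal negative charge. Each ethoxymethyl group joins C1 through its methylene carbon, and its ether oxygen lies two bonds from C1. The partner is water, `[OH2:3]`, with O3 bonded to H3 and to one further hydrogen.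

What stands on the right? The single product is `CCOC[C:1]([OH:3])(COCC)[O:9][OH:2]`. C1 has four single bonds: two to the methylene carbons, one to O3 and one to O9. O3 belongs to a hydroxyl group, and O9 and O2 form a hydroperoxy group. Neither O9 nor O2 bears a formal charge.

Where do the two parts of water end up? C1 receives O3, and O2 receives H3, which passes from O3. C1-O9 drops to a single bond.

The comparison is of electronic energies in the gas phase; the two levels differ in how the energy is computed, not in the structures: the geometries are those of B3LYP-D3(BJ)/def2-SVP; each reaction energy is taken between the separate, relaxed molecules of the two sides.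

For this step the calculation gives a reaction energy of -51.2 kcal/mol at B3LYP-D3(BJ)/def2-SVP and of -39.1 kcal/mol at B3LYP-D3(BJ)/def2-TZVP: the reaction energy shifts by +12.1 kcal/mol.

Within the class, over 95 counted steps, the same change of level shifts the reaction energy by +8.8 kcal/mol in the median, by +6.6 kcal/mol to +10.3 kcal/mol in eight of ten; among those counted, this step lies over that span.

For a further step in this class, the reaction energy at B3LYP-D3(BJ)/def2-TZVP is estimated as the one at B3LYP-D3(BJ)/def2-SVP plus 8.8 kcal/mol; 2.2 kcal/mol is the margin, that span's farthest reach from its median; the margin is on the shift between the two levels alone, not on how accurate either level is.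

This step by the rule: -51.2 kcal/mol plus 8.8 kcal/mol comes to -42.4 kcal/mol, where B3LYP-D3(BJ)/def2-TZVP gives -39.1 kcal/mol, 3.3 kcal/mol away, outside the margin.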